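`CC(=O)[N-:3][N+:6](C)=[CH2:9].COC[C:2]#[CH:7]>>COC[C:2]1=[CH:7][CH2:9][N:6](C)[N:3]1C(C)=O`

`CC(=O)[N-:3][N+:6](C)=[CH2:9].C[C:2]#[CH:7]>>CC(=O)[N:3]1[N:6](C)[CH2:9][CH:7]=[C:2]1C`

One class holds both reactions shown: taken from left to right as drawn, either one is a 1,3-dipolar cycloaddition of an azomethine imine to an alkyne.

The methoxymethyl member and the methyl member have the same azomethine imine on the left-hand side: C9 is a methylene carbon doubly bonded to N6, N6 carries a methyl group and the formal positive charge, and N3, bonded to N6, carries an acetyl group and the formal negative charge. Beside it stands a terminal alkyne, with a hydrogen on C7 and the varied group on C2. The right-hand side of each reaction is a single neutral molecule, with a five-membered ring of N3, N6, C9, C7 and C2. Two bonds form in both reactions, C9-C7 and N3-C2, and they close that ring. C9-N6 drops to a single bond, the triple bond C7-C2 becomes a double bond, and the formal charges on N3 and N6 are gone. The one group that is changed stands on C2: a methoxymethyl group in the methoxymethyl member, a methyl group in the methyl member. On the left-hand side it sits on an alkyne carbon. On the right-hand side it sits on a ring carbon bonded to N3, so it stands directly on an atom whose bonds change. In the methoxymethyl group, a methylene carbon separates the oxygen from C2.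

The four numbers rest on the structures optimised in the gas phase; the level B3LYP-D3(BJ)/def2-SVP and electronic energy are common to the four reaction energies; both reaction energies are defined alike: the difference between the separate, relaxed molecules of the two sides, with the left-hand side subtracted; lower means further towards the negative; at 1.0 kcal/mol or less apart, two reaction energies are too close to call.

The methoxymethyl member's reaction energy in the gas phase amounts to -66.9 kcal/mol, the methyl member's to -64.1 kcal/mol; the difference comes to 2.8 kcal/mol, and the lower value belongs to the methoxymethyl member.

In a conductor-like polarizable continuum model of toluene the reaction energy of the methoxymethyl member is -63.8 kcal/mol and that of the methyl member -61.0 kcal/mol; the two differ by 2.8 kcal/mol, with the methoxymethyl member the lower.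

On paper, the methyl member's reaction forwards and the methoxymethyl member's backwards add up to an exchange, whose energy is the methyl member's reaction energy less the methoxymethyl member's.

The step from the gas phase to the conductor-like model of toluene changes the reaction energy of the methoxymethyl member by +3.1 kcal/mol and that of the methyl member by +3.1 kcal/mol; the difference is +2.8 kcal/mol both times: unchanged to the tenth.

For this class the count runs over 263 pairs, which draw on 257 reactions: one reaction energy shifts by 3.1 kcal/mol and a pair's difference by 0.3 kcal/mol (median sizes); in eight pairs out of ten the difference changes by 0.7 kcal/mol at most; for the 197 pairs that can be ranked in the gas phase, the ranking in the conductor-like model of toluene is the same in 191, reversed in none and too close to call in 6; this pair is one of the pairs counted for the class.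

On a further pair from this class, estimate the difference in the conductor-like model of toluene by the one in the gas phase; eight times out of ten the two lie within 0.7 kcal/mol; the lower member stays the lower in 191 of 197 pairs that can be ranked; a difference changes by 0.3 kcal/mol in the median, a reaction energy on its own shifts by 3.1 kcal/mol: at least twice as much; agreement between the two settings is counted; the accuracy of the continuum model is a separate matter.

In this pair the difference is the same to the tenth at both settings, within the rule's 0.7 kcal/mol; and the methoxymethyl member keeps the lower reaction energy from the gas phase to the conductor-like model of toluene.

How often such an estimate holds was counted on some computed cases of the class; for further cases it may hold less often.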